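Which groups sit on the reacting atoms of `FC(F)[C:3]#[N+:2][S-:8].COC(=O)O[CH:4]=[C:1](C)C>>COC(=O)O[C@H:4]1[S:8][N:2]=[C:3](C(F)F)[C:1]1(C)C`?

As drawn, from left to right, this step is a 1,3-dipolar cycloaddition of a nitrile sulfide to an alkene.

What does each molecule bring? The nitrile sulfide `FC(F)[C:3]#[N+:2][S-:8]` is a chain of three reacting atoms. C3 carries a difluoromethyl group and is joined by a triple bond to N2. N2 bears a formal positive charge and is bonded to S8, the end atom, which bears a formal negative charge and carries no substituent. The alkene `COC(=O)O[CH:4]=[C:1](C)C` has its double bond between C1 and C4. C1 carries two methyl groups and has no hydrogen. C4 carries one hydrogen and an oxygen, and this oxygen links C4 to a carbonyl carbon that holds a methoxy group, so the alkene is an enol carbonate.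

Which atoms meet? Two bonds form. C3-C1 forms between the carbon with the difluoromethyl group and the carbon with the two methyl groups. S8-C4 forms between the sulfur and the carbon with the oxygen.

What becomes of the bonds already there? C3-N2 drops to a double bond. C1-C4 drops to a single bond. The nitrogen-sulfur bond is drawn single on both sides.

What is new in the product `COC(=O)O[C@H:4]1[S:8][N:2]=[C:3](C(F)F)[C:1]1(C)C`? It has a five-membered ring of C1, C4, S8, N2 and C3, and the formal charges are gone. C1 now bears two methyl groups, C3 and C4. C4 bears S8, the carbonate oxygen, a hydrogen and C1, and is drawn as a stereocentre.

Electronic energies in the gas phase, barriers from the complex of the two partners; both levels on geometries from B3LYP-D3(BJ)/def2-SVP. Counted from the separated molecules this step's barrier at B3LYP-D3(BJ)/def2-SVP is 1.7 kcal/mol: the two first bind to a complex 8.6 kcal/mol below them, and it is from that complex that the climb to the saddle point starts; so the barriers here count from it. The depth of the complex is no sharp number here: in a double-zeta basis close partners borrow each other's basis functions, and that lowers both the complex and the transition state by a few kcal/mol against the separated molecules. 10.3 kcal/mol at B3LYP-D3(BJ)/def2-SVP, 13.9 kcal/mol at ωB97M-V/def2-TZVP: this step's barrier moves by +3.6 kcal/mol between the two. Over 667 steps of the class, computed alike, that change has a median of +2.8 kcal/mol; its middle eight tenths run from +1.7 kcal/mol to +4.0 kcal/mol: this step lies inside that span. In eight of ten or more of these steps the class's median, added to the barrier at B3LYP-D3(BJ)/def2-SVP, gave the barrier at ωB97M-V/def2-TZVP to within 1.2 kcal/mol: on a next step of the class computed alike allow for that much. On this step itself 10.3 kcal/mol with the median added gives 13.1 kcal/mol, 0.8 kcal/mol from the 13.9 kcal/mol at ωB97M-V/def2-TZVP: within that allowance; without the median added the miss is 3.6 kcal/mol; this step is itself among the 667 steps counted.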